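A: Two bonds change in `c1(N)ccc(-c2cnc(OCC(C)([C:2](=O)[O-:9])C)cc2)cc1.[CH3:5][Cl:6]>>c1c(N)ccc(-c2cnc(OCC(C)([C:2](=O)[O:9][CH3:5])C)cc2)c1.[Cl-:6]`: O9-C5 forms and C5-Cl6 breaks.

B: And the rest of the drawing?

A: The methyl carbon C5 moves from chlorine to oxygen. The pyridine ring, the aminophenyl group and the two methyl groups of the substrate stand the same on both sides. The formal negative charge is on O9 in the substrate and on Cl6 in the product chloride.

B: What class of step is this?

A: The change drawn is a halide displacement at carbon by a carboxylate.

B: How high is its saddle point? And is that one number, or does the answer change with the kind of energy and with the zero of the count?

A: Take the plain case. For the numbers, gas-phase electronic energy is meant, measured from the isolated molecules, if nothing else is said. The source of geometries and energies is a neural network potential named OrbMol v2. The step then has a 3.4 kcal/mol barrier, in electronic energy, above the separated molecules. One starting conformer stands behind the barrier.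

B: That is the bare electronic energy. What about free energy?

A: There this step has a 14.9 kcal/mol barrier, in free energy (low modes treated after Grimme, at 298 K and 1 atm), above the separated molecules.

B: What does that treatment of low modes do?

A: Each vibration gets an entropy between that of a harmonic oscillator and that of a free rotor, the softer the vibration the nearer to the rotor, while zero-point energy and enthalpy stay harmonic.

B: How far apart do the two kinds of energy lie for this saddle point?

A: The barrier measured from the separate molecules climbs by 11.5 kcal/mol once free energy takes the place of electronic energy.

B: Those two numbers share one zero. Is there a second zero for two partners?

A: Yes, and counting from the partners' complex instead of the isolated molecules puts 11.8 kcal/mol on the electronic barrier. The same saddle point carries a 15.2 kcal/mol barrier, in electronic energy, above the partners' complex. In free energy it carries a 16.3 kcal/mol barrier, in free energy, above the complex of the two partners. The potential imitates ωB97M-V/def2-TZVPD.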